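The bonds to be made and broken stand in the labelled reaction: `C=C/[CH:1]=[N+:9](/C)[O-:6].COC[C:8]#[N:4]>>C=C[C@@H:1]1[N:9](C)[O:6][C:8](COC)=[N:4]1`. The step drawn here, read from left to right, is a 1,3-dipolar cycloaddition of a nitrone to a nitrile.

Which bonds are new? Two bonds form. C1-N4 joins the carbon of the nitrone to the nitrogen of the nitrile, and O6-C8 joins the oxygen of the nitrone to the carbon of the nitrile. No bond breaks outright, and neither molecule loses an atom.

Which of the existing bonds change? C1-N9, the double bond of the nitrone, drops to a single bond. N4-C8, the triple bond of the nitrile, drops to a double bond. N9-O6 is drawn as a single line on both sides of the arrow. The nitrone carries a formal positive charge on N9 and a formal negative charge on O6, and the product is drawn with neither.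

What sits at the reacting atoms of the nitrone? C1 carries one hydrogen and a vinyl group, and the two carbons of that vinyl group take no part in the bond changes. N9 carries a methyl group. O6 is terminal, bonded to N9 alone.

What sits at the reacting atoms of the nitrile? C8 carries a methoxymethyl group, a methylene linked through an ether oxygen to a methyl group. N4 is terminal, bonded to C8 alone.

What is new in the product? A ring of five atoms closes, running through C1, N4, C8, O6 and N9. C1 now bears hydrogen, the vinyl group, N4 and N9, and it is drawn as a stereocentre of one configuration.

Geometries from B3LYP-D3(BJ)/def2-SVP; on them electronic energies in the gas phase, barriers from the separated molecules. From B3LYP/def2-SVP to B3LYP-D3(BJ)/def2-SVP this step's barrier goes from 17.5 kcal/mol to 11.3 kcal/mol: by -6.2 kcal/mol. Its class, 51 steps computed alike, has a median of -6.5 kcal/mol for that change, with eight of ten from -7.0 kcal/mol to -5.6 kcal/mol: this step lies inside that span. In eight of ten or more of these steps the class's median, added to the barrier at B3LYP/def2-SVP, gave the barrier at B3LYP-D3(BJ)/def2-SVP to within 0.9 kcal/mol: on a next step of the class computed alike allow for that much. On this step itself 17.5 kcal/mol with the median added gives 11.0 kcal/mol, 0.3 kcal/mol from the 11.3 kcal/mol at B3LYP-D3(BJ)/def2-SVP: within that allowance; with nothing added the two barriers lie 6.2 kcal/mol apart; this step is itself among the 51 steps counted.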